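Which molecules stand on the two sides of this step, and which bonds between its labelled atoms are gone and which are new? The drawing `COC[C:4]1=[CH:6][C@H:1](c2ccccc2)[N:8]=[N:7][CH2:2]1>>COC[C:4](/[CH:6]=[CH:1]/c1ccccc1)=[CH2:2].[N:8]#[N:7]` puts a phenyl group and one hydrogen on C1, two hydrogens on C2, a methoxymethyl group on C4 and one hydrogen on C6. As drawn, from left to right, this step is a retro-Diels-Alder loss of dinitrogen from a 3,6-dihydropyridazine to a diene.

The reactant `COC[C:4]1=[CH:6][C@H:1](c2ccccc2)[N:8]=[N:7][CH2:2]1` is a six-membered ring of four carbons and two nitrogens. Inside this ring, a double bond joins N7 to N8 and another joins C4 to C6, while C1-N8 and C2-N7 tie the two nitrogens to the carbon chain. C1 is a stereocentre. Two molecules stand on the product side. One is dinitrogen, `[N:8]#[N:7]`. The other is the open-chain diene `[CH2:2]=[C:4](/[CH:6]=[CH:1]/c1ccccc1)COC`, whose four chain carbons run in the sequence C2, C4, C6, C1. Two bonds break: C1-N8 and C2-N7. No pair of atoms that is unbonded in the reactant is bonded on the product side. C1-C6 rises to a double bond, C4-C2 rises to a double bond, and C6-C4 drops to a single bond. N7-N8 rises to a triple bond. C2 is now a methylene end of the diene. The stereocentre at C1 is gone: C1 is a doubly bonded carbon, and the C1-C6 double bond is drawn trans, with the phenyl group and C4 on opposite sides of it.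

The geometries come from B3LYP-D3(BJ)/def2-SVP and stay the same at both levels; the energies are electronic, in the gas phase; each reaction energy is taken between the separate, relaxed molecules of the two sides. From M06-2X/def2-TZVP to ωB97M-V/def2-TZVP this step's reaction energy goes from -41.2 kcal/mol to -38.9 kcal/mol; the shift is +2.3 kcal/mol. Among the 345 steps counted for this class, the median shift is +1.1 kcal/mol and eight of ten fall between +0.6 kcal/mol and +1.8 kcal/mol; among those counted, this step lies over that span. On a further step of the class, the class's rule gives that step's reaction energy at ωB97M-V/def2-TZVP as the one at M06-2X/def2-TZVP plus 1.1 kcal/mol, give or take 0.7 kcal/mol, as far as that span reaches from the median; it is the shift's spread that the margin measures: how near either level comes to the true value is another matter. Worked on this step, -41.2 kcal/mol plus 1.1 kcal/mol makes -40.1 kcal/mol, against -38.9 kcal/mol at ωB97M-V/def2-TZVP; the two values lie 1.2 kcal/mol apart, outside the margin.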